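`CC(C)(C)/[CH:4]=[CH:2]/[CH2:9][SiH:8](C)C`

If the tert-butyl group on C4 gives way to a phenyl group, where in the transition state of this silicon shift does a difference appear?

Start from what is drawn. The tert-butyl member is `CC(C)(C)/[CH:4]=[CH:2]/[CH2:9][SiH:8](C)C>>CC(C)(C)[C@H:4]([SiH:8](C)C)[CH:2]=[CH2:9]`, and the phenyl member is `C[SiH:8](C)[CH2:9]/[CH:2]=[CH:4]/c1ccccc1>>C[SiH:8](C)[C@@H:4](c1ccccc1)[CH:2]=[CH2:9]`. Both carry the same dimethylsilyl group on the methylene carbon C9, and in both the double bond joins C2 and C4. In both, silicon moves from one end of this three-carbon chain to the other: Si8-C4 forms, Si8-C9 breaks, C9-C2 rises to a double bond and C2-C4 drops to a single bond. The one change between the members stands on C4, an atom that gains a bond.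

Two things have to be known before anything can be claimed. Does the swap touch the barrier at all? And if it does, which of the reacting atoms shows it: the carbon carrying the group, or another one?

An energy means nothing without its reference: barriers are counted from the reactant at its lowest located minimum; unless something else is named they are given in electronic energy, in the gas phase, at ωB97M-V/def2-TZVP//B3LYP-D3(BJ)/def2-SVP. For the swap itself, from the tert-butyl member to the phenyl member the barrier in electronic energy above the reactant at its lowest located minimum at ωB97M-V/def2-TZVP//B3LYP-D3(BJ)/def2-SVP in the gas phase goes down by 2.0 kcal/mol, from 49.9 kcal/mol to 47.9 kcal/mol. One method alone is thin evidence, and a sceptic wants a second figure from the same structures: the barrier in electronic energy above the reactant at its lowest located minimum at B3LYP-D3(BJ)/def2-SVP in the gas phase for the phenyl member, 48.3 kcal/mol, is lower than that for the tert-butyl member, 52.1 kcal/mol.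

A gap in the barriers says nothing yet about where it arises, and the transition states have to be opened up. The charges are IAO charges and the bond orders are of Wiberg's kind, in the IAO basis, at B3LYP-D3(BJ)/def2-SVP. Where along the path do the two saddle points stand? The transition state is central in both members.

The group stands on C4. Has the new bond at that atom come to a different point in the two members, and do the charges at its two ends differ? The two members are about the same in the share of its change in bond order that Si8-C4 has made, the charge on Si8 and the charge on C4, all at the transition state.

That leaves the other end of the shift. How far has Si8-C9 gone in each member? The share of its change in bond order that Si8-C9 has made at the transition state of the tert-butyl member, 74%, is smaller than that at the transition state of the phenyl member, 81%. Inside each member, which of the two bonds to silicon stands further along? At the transition state of the tert-butyl member, Si8-C9 is further along than Si8-C4, and at the transition state of the phenyl member, Si8-C4 is less advanced than Si8-C9.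

What charge sits on C9, the carbon that Si8 is leaving? The charge on C9 at the transition state of the tert-butyl member, -0.49 e, is more negative than that at the transition state of the phenyl member, -0.43 e.

Can the end of the step separate the members? Setting the two sides of each reaction against each other, the reaction energy in electronic energy between the separate, relaxed molecules of the two sides at ωB97M-V/def2-TZVP//B3LYP-D3(BJ)/def2-SVP in the gas phase for the tert-butyl member, 4.0 kcal/mol, and that for the phenyl member, 3.6 kcal/mol, are about the same.

Does the charge on C9 at the transition state go along with the barrier in this pair?

In this pair the lower barrier in electronic energy above the reactant at its lowest located minimum at ωB97M-V/def2-TZVP//B3LYP-D3(BJ)/def2-SVP in the gas phase goes with the less negative charge on C9 at the transition state.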